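`CC1([CH3:6])NC[C:4]1=[O:7]`

Bonds to sort out here: C6-C4, O7-H6, C6-H6 and C4-O7, all in this reaction: `CC1([CH3:6])NC[C:4]1=[O:7]>>C[C@@]12NC[C@:4]1([OH:7])[CH2:6]2`. The steps of one class all share one pattern of changing bonds between the same elements; in this step a carbon-carbon bond forms, a hydrogen-oxygen bond forms, a carbon-hydrogen bond breaks and a carbon-oxygen double bond becomes a single bond; the members are steps that start from one molecule, taken from two public data sets and computed anew. The sorting looks at the changing bonds and at which of them share an atom, at nothing beyond in the molecule; the members hold up to 10 non-hydrogen atoms. Now the drawing. The reactant is a four-membered ring ketone, and going round the ring I get a nitrogen with one hydrogen, a methylene, the carbonyl carbon C4 with O7 on it, and a carbon bearing two methyl groups. C6 is one of those methyl carbons, and H6 is one of its three hydrogens. C4 carries no hydrogen; its neighbours are O7, the ring methylene and the dimethyl-bearing carbon. That carbon is bonded to both C6 and C4, so C6 and C4 are two bonds apart through it. C6-H6 breaks, and H6 goes to the carbonyl oxygen, where O7-H6 forms. C6-C4 forms, and C4-O7 drops to a single bond. At the saddle point C6, H6, O7 and C4 make a ring of four atoms. New in the product is a three-membered carbon ring of C6, C4 and the former dimethyl-bearing carbon, fused to the four-membered ring along the bond from that carbon to C4. C4 now bears the hydroxyl group, and C6 is a methylene bridge with two hydrogens. B3LYP-D3(BJ)/def2-SVP, gas phase, for energies, geometries and harmonic frequencies alike; in this class one molecule passes through the saddle point, and both barriers count from the minimum at the reactant end of the path. The zero-point energy is the vibrational energy left at absolute zero; the saddle point's share less the starting point's is added to the electronic barrier. This step has an electronic barrier of 95.4 kcal/mol; with zero-point energy it stands at 91.6 kcal/mol: a correction of -3.8 kcal/mol. 96 steps counted for the class: a median correction of -3.5 kcal/mol, four in five between -4.5 kcal/mol and -2.6 kcal/mol; this step's correction lies inside that range. For a further step of the class: its electronic barrier less 3.5 kcal/mol, margin 1.0 kcal/mol: enough in at least four of five counted steps. 95.4 kcal/mol less 3.5 kcal/mol leaves 91.9 kcal/mol; computed: 91.6 kcal/mol; the gap, 0.3 kcal/mol, lies inside the margin.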